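`c1ccc([C:9]2=[N:7][C@@H:6](c3ncco3)[CH2:5]2)cc1`

A phenyl group sits on C9 and an oxazole ring sits on C6, attached there through the oxazole carbon that lies between the ring nitrogen and the ring oxygen. C9 carries the drawn double bond to N7, and C5 is a methylene carbon bonded to both C9 and C6. C6 also bears one hydrogen and is the stereocentre of the molecule. The reactant contains a four-membered ring of three carbons and one nitrogen. The reaction as drawn is `c1ccc([C:9]2=[N:7][C@@H:6](c3ncco3)[CH2:5]2)cc1>>c1ccc([C:9](/[N:7]=[CH:6]\c2ncco2)=[CH2:5])cc1`. As drawn, from left to right, this step is a four-electron ring opening of a 1-azetine. On the right-hand side that ring is gone: an open chain runs from the methylene end through C9 and N7 to C6, with the phenyl group still on C9 and the oxazole ring still on C6. Every bond of the ring changes. C5-C6 breaks, C5-C9 rises to a double bond, C9-N7 drops to a single bond, and N7-C6 rises to a double bond. C5 keeps its two hydrogens and C6 keeps its one, and C6 is no longer a stereocentre on the right-hand side. The phenyl group and the oxazole ring stay in place on both sides, so neither ring appears among the bonds that change.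

The path can now be followed from the reactant end. The level is B3LYP-D3(BJ)/def2-SVP in the gas phase and the energies are given in electronic energy, unless something else is named; a barrier is counted from the minimum at the reactant end of the path. By bond order is meant the Wiberg bond order in the IAO basis. The atoms to look at are C5 and C6, whose bond is the one that breaks. 3% into the stretch of the path in which the bonds change, the electronic energy at B3LYP-D3(BJ)/def2-SVP in the gas phase stands at 11.8 kcal/mol above the minimum at the reactant end of the path; C5-C6 is 1.72 Å long (bond order 0.91). Where along this stretch does the transition state lie? The transition state comes at 42% of the stretch of the path in which the bonds change. Judged by how far the bond changes have come, the transition state is central. How high does that saddle point stand? The calculation gives a barrier of 33.6 kcal/mol in electronic energy above the minimum at the reactant end of the path at B3LYP-D3(BJ)/def2-SVP in the gas phase. Alongside it stands a barrier of 38.4 kcal/mol in electronic energy above the minimum at the reactant end of the path at ωB97M-V/def2-TZVP//B3LYP-D3(BJ)/def2-SVP in the gas phase. How many stages does the path have? The path has a single stage. At which point of the stretch does C5-C6 reach the midpoint of its change? C5-C6 reaches half of its change at 43% of the stretch of the path in which the bonds change. C5-C6 remains the bond to read. 50% into the stretch of the path in which the bonds change, the electronic energy at B3LYP-D3(BJ)/def2-SVP in the gas phase stands at 32.5 kcal/mol above the minimum at the reactant end of the path; C5-C6 is 2.23 Å long (bond order 0.40). At 50% of that stretch the path is not yet at its end: the energy there lies 34.7 kcal/mol above the minimum at the product end of the path. The step as drawn carries a -2.2 kcal/mol reaction energy in electronic energy between the minima at the two ends of the path at B3LYP-D3(BJ)/def2-SVP in the gas phase. This step's reaction energy is better taken from ωB97M-V/def2-TZVP, which on the same geometries gives +3.6 kcal/mol. In electronic energy the step is therefore uphill, not downhill.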